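I start with what is drawn. The reactant is `C/[CH:3]=[CH:1]/[CH2:5][O:8]/[CH:9]=[CH:4]\N1CCCC1`. C3 bears a methyl group. C4 bears the nitrogen of a pyrrolidine ring. O8 links C5 to C9. So the reacting atoms C3, C1, C5, O8, C9 and C4 make one chain. I close it in my head. C4-C3 forms. O8-C5 breaks. C9-O8 rises to a double bond, and C5-C1 rises to a double bond. C4-C9 drops to a single bond, and C1-C3 drops to a single bond. The product is `C[C@@H:3]([CH:1]=[CH2:5])[C@@H:4](N1CCCC1)[CH:9]=[O:8]`, an aldehyde with a terminal alkene. The reacting atoms form a ring of six at the transition state, a boat.

How high is the climb? The forecaster reasoned that the nitrogen on C4 should push electron density into the vinyl ether side and ease the step. It thought the methyl on C3 would help a little as well. The boat was expected to cost extra energy against a chair. For the reaction energy, the forecaster reasoned that the new carbonyl should pull the step toward the product. It expected the lost conjugation of the nitrogen lone pair, and the less substituted alkene, to take back part of that gain.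

Now I need a convention: barriers are counted from the reactant at its lowest located minimum; unless something else is named they are given in electronic energy, in the gas phase, at ωB97M-V/def2-TZVP//B3LYP-D3(BJ)/def2-SVP. For this saddle point I get a barrier in electronic energy above the reactant at its lowest located minimum at ωB97M-V/def2-TZVP//B3LYP-D3(BJ)/def2-SVP in the gas phase that comes to 32.9 kcal/mol. The blind forecast of 28.0 kcal/mol for the barrier in electronic energy above the reactant at its lowest located minimum at ωB97M-V/def2-TZVP//B3LYP-D3(BJ)/def2-SVP in the gas phase lies 4.9 kcal/mol under the calculated value. Next the energy of the whole step. The blind forecast of -17.0 kcal/mol for the reaction energy in electronic energy between the separate, relaxed molecules of the two sides at ωB97M-V/def2-TZVP//B3LYP-D3(BJ)/def2-SVP in the gas phase lies 3.0 kcal/mol under the calculated value.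

I go on through the kinds of energy. Going from electronic energy to electronic energy with zero-point energy at B3LYP-D3(BJ)/def2-SVP in the gas phase lowers the barrier, counted from the reactant at its lowest located minimum, by 1.9 kcal/mol. Then the thermal part: going from electronic energy to enthalpy at B3LYP-D3(BJ)/def2-SVP in the gas phase lowers the barrier, counted from the reactant at its lowest located minimum, by 2.0 kcal/mol. In free energy the calculation yields a barrier in free energy (harmonic, 1 atm) above the reactant at its lowest located minimum at ωB97M-V/def2-TZVP//B3LYP-D3(BJ)/def2-SVP in the gas phase that comes to 31.6 kcal/mol. With the low modes treated, I note a barrier in free energy (low modes after Grimme, 1 atm) above the reactant at its lowest located minimum at ωB97M-V/def2-TZVP//B3LYP-D3(BJ)/def2-SVP in the gas phase that comes to 31.3 kcal/mol. The standard state of a free energy for dissolved species is one mole per litre in place of one atmosphere of gas. On that state the climb comes out as a barrier in free energy (harmonic, 1 M) above the reactant at its lowest located minimum at ωB97M-V/def2-TZVP//B3LYP-D3(BJ)/def2-SVP in the gas phase that comes to 31.6 kcal/mol.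

One thing is left, the starting point of the count. Counted from the end of the path itself, the same saddle point has a barrier in electronic energy above the minimum at the reactant end of the path at ωB97M-V/def2-TZVP//B3LYP-D3(BJ)/def2-SVP in the gas phase that comes to 31.0 kcal/mol.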